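A: Start from the drawn reactant, `C[CH:1](O[C:4](N)=[O:2])[N:9]=O`. C1 bears a methyl group, a hydrogen, the nitroso nitrogen N9 and the ester oxygen. That oxygen leads on to C4, which carries an amino group and the doubly bonded O2.

B: And the product?

A: `C[CH:1]1O[C:4]1(N)[O:2][N:9]=O`. C1, the ester oxygen and C4 make a three-membered ring as drawn. C4 keeps its amino group, and O2 now links C4 to N9.

B: Then list the changes.

A: C1-C4 forms and N9-O2 forms. C1-N9 breaks. C4-O2 drops to a single bond. The reacting atoms C1, C4, O2 and N9 form a ring of four atoms at the saddle point.

B: What would one expect from the structures alone?

A: The forecaster reasoned that O2 would reach for N9 at the start. It thought that C4-O2 would then give up its double-bond character, and that the weakened C1-N9 bond could release C1 to close onto C4. So it expected N9-O2 to change before C1-C4, and it expected a path in two stages through one saddle.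

B: Its view on the position of the saddle, and on the height?

A: The forecaster judged that the small ring and the lost carbonyl conjugation should make the product costly, so the transition state was expected to be late. It argued that cleaving C1-N9 while closing such a ring should demand a high barrier.

B: Before any value, fix the conventions.

A: For the energies, barriers are counted from the minimum at the reactant end of the path; unless something else is named they are given in electronic energy, in the gas phase, at B3LYP-D3(BJ)/def2-SVP. For the bonds, by bond order is meant the Wiberg bond order in the IAO basis, by charge the IAO charge.

B: Where do the four reacting atoms stand at the reactant end of the stretch?

A: Look at the gaps across the four-atom ring and at the bond still tying C1 to N9: 1% into the stretch of the path in which the bonds change, the electronic energy at B3LYP-D3(BJ)/def2-SVP in the gas phase stands at 28.3 kcal/mol above the minimum at the reactant end of the path; C1-C4 is 2.26 Å long (bond order 0.01), N9-O2 is 2.57 Å long (0.02), C1-N9 is 1.73 Å long (0.82).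

B: Now the other end. What to look at next is the closed ring and the nitrite link.

A: There, 99% into that stretch the energy stands at 61.4 kcal/mol; C1-C4 is 1.47 Å long (bond order 0.93), N9-O2 is 1.52 Å long (0.88), C1-N9 is 2.91 Å long (0.01).

B: Between those two points lies the top. How high is it?

A: The path's own summit corresponds to a barrier in electronic energy above the minimum at the reactant end of the path at B3LYP-D3(BJ)/def2-SVP in the gas phase that comes to 72.1 kcal/mol. A single-point energy on the same geometries yields a barrier in electronic energy above the minimum at the reactant end of the path at ωB97M-V/def2-TZVP//B3LYP-D3(BJ)/def2-SVP in the gas phase that comes to 76.5 kcal/mol.

B: And against the forecast?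

A: On the height, the blind forecast of 48.0 kcal/mol for the barrier in electronic energy above the minimum at the reactant end of the path at B3LYP-D3(BJ)/def2-SVP in the gas phase came out 24.1 kcal/mol too low.

B: Where along the stretch is the saddle?

A: In the calculation, the transition state comes at 57% of the stretch of the path in which the bonds change. The blind forecast that the transition state would be late holds: judged by how far the bond changes have come, the transition state is late.

B: Does the profile show separate phases?

A: As to its shape: the forecast that the path would run in two stages does not hold: the path has a single stage.

B: That leaves the sequence of the two new bonds.

A: Each has its midpoint: C1-C4 reaches half of its change at 54% of the stretch of the path in which the bonds change, and N9-O2 reaches half of its change at 61% of that stretch. Concerning their sequence, the blind forecast that N9-O2 would change before C1-C4 along the path has the numbers leaning against it: they put C1-C4 ahead, though not by enough on every measure for a firm call.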